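In the reaction `c1c(C(=O)Nc2cc3c(c(n[nH]3)-c3cnn(c3)C)cc2)ccc(-[c:10]2[n:2][n:8][c:11](C)[n:9][n:6]2)c1.C1C[CH:5]=[CH:7]1>>c1cc([C@:10]23[C@@H:5]4[C@H:7]([C@@:11](C)([N:8]=[N:2]3)[N:9]=[N:6]2)CC4)ccc1C(=O)Nc1ccc2c(-c3cn(nc3)C)n[nH]c2c1` the substrate has a six-membered ring with four nitrogen atoms. Its two ring carbons carry different groups: C10 bears a benzene ring, which holds the amide group, and C11 bears a methyl group. The cyclobutene is a four-membered ring with two methylene groups. Its remaining carbons, C5 and C7, each bear one hydrogen atom. The reaction is a cycloaddition of an alkene to a tetrazine, as far as the bicycle that still holds nitrogen. C10-C5 and C11-C7 form as new bonds, and C5-C7 falls to a single bond. N8-N2 and N6-N9 rise to double bonds, and N2-C10, C10-N6, C11-N8 and C11-N9 drop to single bonds. Here, GFN2-xTB provided the Wiberg bond orders and the charges. Are the two new bonds equally long at the transition state, given the different groups on C10 and C11? What bond orders do the ring bonds have there? Which partner gives up charge? What is the barrier, and where does the step finish? Both energies and geometries were produced by OrbMol v2, which is a neural network potential. The potential aims to copy ωB97M-V/def2-TZVPD. Energies and geometries both include a correction from a small network trained on similar steps at the potential's target DFT level.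

C11-C7 at the saddle point, 2.13 Å, is shorter than C10-C5, 2.18 Å. Between the carbon atoms, the saddle point shows a bond order of 0.27 for C10-C5 in the transition structure, a bond order of 0.30 for C11-C7 and a bond order of 1.53 for C5-C7. The two links to C10 show a bond order of 1.24 for N2-C10 and a bond order of 1.23 for C10-N6. The two links to C11 show a bond order of 1.24 for C11-N8 and a bond order of 1.23 for C11-N9. The nitrogen pairs show a bond order of 1.53 for N8-N2 and a bond order of 1.54 for N6-N9. As for the charge, the cyclobutene has given up electron density at the transition state, and the substrate has taken up electron density at the saddle point. The product has C10-C5 at 1.55 Å at the product end of the path and C11-C7 measuring 1.54 Å at the path's end.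

Now to the energies: the zero is the complex of both partners, in gas-phase electronic energy. The calculation yields a 14.1 kcal/mol barrier. For the whole step it finds a reaction energy that comes to -23.3 kcal/mol between the path's two minima. The start is one located arrangement of the partners, in one conformer, which need not be the lowest.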